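`C=CC[N+:1](=[CH2:9])[O-:2].C/[CH:3]=[CH:8]/C>>C=CC[N:1]1[CH2:9][C@@H:3](C)[C@H:8](C)[O:2]1`

`C=CC[N+:1](=[CH2:9])[O-:2].C/[CH:3]=[CH:8]/C(F)(F)F>>C=CC[N:1]1[CH2:9][C@@H:3](C)[C@H:8](C(F)(F)F)[O:2]1`

Each of the two reactions drawn here, read from left to right, is a 1,3-dipolar cycloaddition of a nitrone to an alkene.

The single change between the two structures lies on the alkene carbon C8, which carries a methyl group in the methyl member and a trifluoromethyl group in the trifluoromethyl member; C8 is itself a reacting atom. The remaining atoms are common to both drawings. The nitrone is one and the same molecule in the two reactions: N1 bears an allyl group, the methylene carbon C9 is doubly bonded to N1, and O2 is singly bonded to N1, with a formal positive charge on N1 and a formal negative charge on O2. The alkene has its double bond between C3 and C8, with the substituents on those two carbons trans to each other; C3 bears a methyl group in both members. In each reaction C9-C3 forms and O2-C8 forms, and no bond breaks as drawn. C9-N1 drops to a single bond, and C3-C8 drops to a single bond. Each product is an isoxazolidine, a neutral five-membered ring of N1, C9, C3, C8 and O2, with the allyl group on N1, the methyl group on C3, and the varied group on C8, the ring carbon bonded to O2.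

All barriers here are electronic energies in the gas phase; one set of geometries, from B3LYP-D3(BJ)/def2-SVP, serves both levels; a gap is called only where it is larger than 1.0 kcal/mol; a barrier means, for both members, the height above the separated molecules.

At B3LYP-D3(BJ)/def2-SVP, the methyl member has a barrier of 9.6 kcal/mol and the trifluoromethyl member one of 6.2 kcal/mol; the trifluoromethyl member's is the lower by 3.4 kcal/mol.

For the methyl member the barrier at ωB97M-V/def2-TZVP is 15.0 kcal/mol, for the trifluoromethyl member it is 12.8 kcal/mol: the two lie 2.2 kcal/mol apart, and the trifluoromethyl member has the lower barrier.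

Between B3LYP-D3(BJ)/def2-SVP and ωB97M-V/def2-TZVP the two barriers move by +5.4 kcal/mol (the methyl member) and +6.6 kcal/mol (the trifluoromethyl member); taken as the trifluoromethyl member's barrier less the methyl member's, the gap is -3.4 kcal/mol at B3LYP-D3(BJ)/def2-SVP and -2.2 kcal/mol at ωB97M-V/def2-TZVP, a move of 1.2 kcal/mol.

Taking the counted pairs of the class together, 153 pairs of 197 reactions, barriers move by 5.3 kcal/mol in the median, gaps by 0.6 kcal/mol, each taken without its sign; in eight of ten pairs the gap moves by 1.2 kcal/mol at most; counted over the 94 pairs whose gap is called at B3LYP-D3(BJ)/def2-SVP: the same order at ωB97M-V/def2-TZVP in 70, the other order in none, too close to call in 24; this pair is among those counted.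

When a further pair of the class is taken up, the gap at B3LYP-D3(BJ)/def2-SVP carries over to ωB97M-V/def2-TZVP as it is, within 1.2 kcal/mol in eight cases of ten; a single barrier is another matter: its median move, 5.3 kcal/mol, is at least twice the gap's, 0.6 kcal/mol; how true either level is lies outside these numbers.

This pair's gap moves by 1.2 kcal/mol, within the allowance of 1.2 kcal/mol; and the order stands: the lower barrier is the trifluoromethyl member's at B3LYP-D3(BJ)/def2-SVP and at ωB97M-V/def2-TZVP.

How often such an estimate holds was counted on some computed cases of the class; for further cases it may hold less often.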